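Bonds to make and break, labels as drawn in `OC[C@@H]1C[O:2][CH2:6][CH2:3]1>>OC[C@H](C[O+:2]=[CH-:6])[CH3:3]`. The class of this step gathers steps that start from one molecule, drawn from two public data sets and recomputed at one level, in each of which, as here, a carbon-hydrogen bond forms, a carbon-carbon bond breaks, a carbon-hydrogen bond breaks and a carbon-oxygen single bond becomes a double bond. The sorting looks at the changing bonds and at which of them share an atom, at nothing beyond in the molecule; the members hold up to 10 non-hydrogen atoms.

C3-H6 is the new bond, C6-H6 and C3-C6 are the two that break, and C6-O2 rises to a double bond. The reactant is a tetrahydrofuran: a saturated five-membered ring of four carbons and one oxygen, with a hydroxymethyl group on its one methine carbon. The ring runs O2, C6, C3, the methine carbon, an unlabelled methylene carbon, and back to O2. C6 is a methylene carbon joined to O2 and C3, and it bears H6 and one further hydrogen. C3 is a methylene carbon joined to C6 and to the methine carbon. O2 has C6 and the unlabelled methylene carbon as its neighbours. None of the reacting atoms carries a substituent beyond these. At the saddle point C3, C6 and H6 form a three-membered ring of reacting atoms, and O2 lies outside it. Breaking C3-C6 opens the tetrahydrofuran ring, so the product is an open chain. In it C3 is a methyl carbon on the methine carbon, with the former H6 as its third hydrogen. C6 now bears one hydrogen and a negative formal charge, and O2 bears a positive formal charge.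

Measured from the minimum at the reactant end of the path, the two barriers share one level, B3LYP-D3(BJ)/def2-SVP in the gas phase, which also gave geometries and harmonic frequencies; in this class one molecule passes through the saddle point. Zero-point energy is what a molecule's vibrations keep at absolute zero; a barrier takes in its change from starting point to saddle point. This step's barrier: 82.7 kcal/mol in electronic energy, 78.5 kcal/mol with zero-point energy; the correction is -4.2 kcal/mol. 199 of this class's steps give a median correction of -4.3 kcal/mol; their middle four fifths span -5.3 kcal/mol to -3.2 kcal/mol; the step told here lies inside that range. With 4.3 kcal/mol taken off, the electronic barrier met the barrier with zero-point energy within 1.1 kcal/mol in at least four of five counted steps; the same serves for a further step of the class. Here: 78.4 kcal/mol with the median correction, 78.5 kcal/mol by the calculation: 0.1 kcal/mol apart, inside the margin.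

How often such an estimate holds was counted on some computed cases of the class; for further cases it may hold less often.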